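`CS[C:3](=[S:7])[O:2][CH2:5][CH2:6]c1ncco1>>CS[C:3]([SH:7])=[O:2].c1coc([CH:6]=[CH2:5])n1`

`CNC(=O)[CH2:6][CH2:5][O:2][C:3](SC)=[S:7]>>CNC(=O)[CH:6]=[CH2:5].CS[C:3](=[O:2])[SH:7]`

The pair shown is made of two reactions of a single class: each time, from left to right as drawn, a Chugaev elimination.

Same in both reactions: the reacting chain. C3 carries a methylthio group, a double bond to S7 and a single bond to O2; O2 is bonded to C5, a methylene carbon; C5 is bonded to C6, and C6 holds H6. Left-hand side, each member: one molecule, this chain plus the varied group. Right-hand side, each member: two molecules. One is the same small molecule for the oxazol-2-yl member and the methylcarbamoyl member, holding C3, O2, S7, H6 and the methylthio group. The other is an alkene holding C5, C6 and the varied group.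

Bond changes, identical for both members: H6-S7 forms. H6-C6 breaks, and C5-O2 breaks. C6-C5 rises to a double bond, O2-C3 rises to a double bond, and C3-S7 drops to a single bond.

The changed group: in the oxazol-2-yl member, the oxazole ring, bonded through the ring carbon between its nitrogen and oxygen; in the methylcarbamoyl member, an amide bonded through its carbonyl carbon, with a methyl on its nitrogen. On the left-hand side it sits directly on C6, an atom whose bonds change. On the right-hand side it is still on C6, now an alkene carbon.

What is compared throughout is the electronic reaction energy in the gas phase; right-hand side less left-hand side, taken between the separate, relaxed molecules of the two sides: that is either member's reaction energy; which member has the lower, that is the more negative, reaction energy is said only for differences above 1.0 kcal/mol; structures are not part of the comparison: reactants and products are those optimised at B3LYP-D3(BJ)/def2-SVP for both levels.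

At M06-2X/def2-TZVP the oxazol-2-yl member shows a reaction energy of 11.9 kcal/mol, the methylcarbamoyl member one of 15.5 kcal/mol, so that the oxazol-2-yl member lies 3.6 kcal/mol lower.

The reaction energies at ωB97M-V/def2-TZVP are 11.0 kcal/mol (the oxazol-2-yl member) and 13.9 kcal/mol (the methylcarbamoyl member), so that the oxazol-2-yl member lies 2.9 kcal/mol lower.

The difference, the methylcarbamoyl member's reaction energy less the oxazol-2-yl member's, is what a formal exchange would cost or give: the methylcarbamoyl member's reaction forwards together with the oxazol-2-yl member's backwards.

As the level changes, the oxazol-2-yl member's reaction energy shifts by -0.9 kcal/mol, the methylcarbamoyl member's by -1.6 kcal/mol; the difference between the two changes by 0.7 kcal/mol, from +3.6 kcal/mol to +2.9 kcal/mol.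

For 123 counted pairs from 139 reactions of the class, 0.2 kcal/mol is the median size of a difference's change, 0.8 kcal/mol that of a reaction energy's shift; in eight pairs out of ten the change is 0.5 kcal/mol or less; a lower member is named at M06-2X/def2-TZVP in 95 pairs; at ωB97M-V/def2-TZVP that member stays lower in 88, gives way in none, and the call is too close in 7; this pair was itself counted for the class.

If a pair is a new one of this class, the difference at M06-2X/def2-TZVP is kept as the estimate at ωB97M-V/def2-TZVP, with 0.5 kcal/mol either way covering eight cases out of ten; the ranking is kept in 88 of 95 ranked pairs; a difference changes by 0.2 kcal/mol in the median, a reaction energy on its own shifts by 0.8 kcal/mol: at least twice as much; the 0.5 kcal/mol reflects how the differences scatter, not how accurate either level is.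

Carried over unchanged, this pair's difference would be off by 0.7 kcal/mol, outside the 0.5 kcal/mol allowed; at M06-2X/def2-TZVP as at ωB97M-V/def2-TZVP, the lower reaction energy belongs to the oxazol-2-yl member.

How often such an estimate holds was counted on some computed cases of the class; for further cases it may hold less often.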